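In `C/[CH:1]=[CH:5]\[C:2](N)=[CH:7]/N` four carbon atoms in a row carry the change: C1, C5, C2 and C7. C1 bears a methyl group and a hydrogen. C5 bears only a hydrogen. C2, in the middle of the chain, bears an amino group, and C7 at the other end bears a second amino group and a hydrogen. As drawn, C5-C1 and C2-C7 are double bonds, and the single bond C2-C5 links them.

What has to happen to reach `C[C@H:1]1[CH:5]=[C:2](N)[C@@H:7]1N`? The two ends of the chain are joined: C7-C1 forms. C2-C7 drops to a single bond, C5-C1 drops to a single bond, and C2-C5 rises to a double bond. The product is a ring of four carbon atoms with one double bond in it, the methyl group and one amino group on its two saturated carbons, the other amino group on the double bond.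

Which shape does the saddle point take? There the reacting atoms form a ring of four atoms, made up of C1, C5, C2 and C7.

At which level were the structures found, and how are the energies counted? For everything below, barriers are counted from the minimum at the reactant end of the path; unless something else is named they are given in electronic energy, in the gas phase, at B3LYP-D3(BJ)/def2-SVP. The saddle point and the minima on both sides were optimised at this level, and the two remaining levels are single points on those geometries.

How high is the barrier to this ring closure, and how does the number differ between these levels for this one saddle point? The shifts come before the barriers themselves.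

What does the single point at M06-2X/def2-TZVP do? By the computed energies, in electronic energy in the gas phase, the change from B3LYP-D3(BJ)/def2-SVP to M06-2X/def2-TZVP//B3LYP-D3(BJ)/def2-SVP raises the barrier, counted from the minimum at the reactant end of the path, by 4.6 kcal/mol.

And the single point at ωB97M-V/def2-TZVP? Here, in electronic energy in the gas phase, the change from B3LYP-D3(BJ)/def2-SVP to ωB97M-V/def2-TZVP//B3LYP-D3(BJ)/def2-SVP raises the barrier, counted from the minimum at the reactant end of the path, by 2.9 kcal/mol.

Which barriers stand behind these two shifts? In the same order of levels, on the geometries optimised at B3LYP-D3(BJ)/def2-SVP, the saddle point's and those of the minima on both sides, the barrier in electronic energy above the minimum at the reactant end of the path in the gas phase comes to 49.0 kcal/mol at B3LYP-D3(BJ)/def2-SVP, 53.6 kcal/mol at M06-2X/def2-TZVP and 51.9 kcal/mol at ωB97M-V/def2-TZVP.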